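`O=[N+]([O-])/[CH:1]=[CH:3]/[CH:7]=[CH2:9].N#C[C:5]#[CH:2]>>N#C[C:5]1=[CH:2][CH2:9][CH:7]=[CH:3][C@H:1]1[N+](=O)[O-]`

`CC/[CH:1]=[CH:3]/[CH:7]=[CH2:9].N#C[C:5]#[CH:2]>>CC[C@@H:1]1[CH:3]=[CH:7][CH2:9][CH:2]=[C:5]1C#N`

Each of the two reactions drawn here, read from left to right, is a Diels-Alder reaction with an alkyne as the dienophile.

The single change between the two structures is the group on C1: a nitro group in the nitro member, an ethyl group in the ethyl member. That group stands directly on a reacting atom: C1 is one end of the diene and acquires a new bond. In both members the diene is the open chain of C1, C3, C7 and C9, with double bonds C3-C1 and C9-C7 joined through C7-C3 and a methylene end at C9; the double bond C3-C1 is drawn trans. The dienophile in both is the same molecule, an alkyne whose triple bond C2-C5 carries a hydrogen on C2 and a cyano group on C5. Two bonds form, C9-C2 and C1-C5, and no bond breaks. In the same step C3-C1 and C9-C7 drop to single bonds, C7-C3 rises to a double bond, and C2-C5 drops to a double bond. The atoms C1, C3, C7, C9, C2 and C5 close a ring of six carbons. Each product is a cyclohexadiene with its double bonds at C7-C3 and C2-C5 and a methylene at C9. C1 is a stereocentre in the ring, bearing one hydrogen and the nitro or ethyl group, and it is bonded to C5, which keeps the cyano group.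

No lower barrier is named where the two lie within 1.0 kcal/mol; each structure is the one optimised at B3LYP-D3(BJ)/def2-SVP, whatever the level of its energy; both members' barriers are counted from the separated molecules; the numbers compared are electronic energies in the gas phase. The nitro member's barrier stands at 23.4 kcal/mol and the ethyl member's at 17.7 kcal/mol at B3LYP/def2-SVP; the gap is 5.7 kcal/mol, and the lower barrier is the ethyl member's. At B3LYP-D3(BJ)/def2-SVP the calculation gives 15.6 kcal/mol for the nitro member and 10.2 kcal/mol for the ethyl member; the ethyl member's is the lower by 5.4 kcal/mol. Going from B3LYP/def2-SVP to B3LYP-D3(BJ)/def2-SVP, the barrier of the nitro member moves by -7.8 kcal/mol, that of the ethyl member by -7.5 kcal/mol; taken as the ethyl member's barrier less the nitro member's, the gap is -5.7 kcal/mol at B3LYP/def2-SVP and -5.4 kcal/mol at B3LYP-D3(BJ)/def2-SVP, a move of 0.3 kcal/mol. For the 215 pairs counted in this class, which 239 reactions make up, by size, the median move is 8.9 kcal/mol for a barrier and 0.4 kcal/mol for a gap, and eight gaps of ten move by 1.2 kcal/mol or less; of the 133 pairs whose gap is called at B3LYP/def2-SVP, the order at B3LYP-D3(BJ)/def2-SVP is the same in 114, the reverse in none and too close to call in 19; this pair is one of those counted. With a further pair of the class in view, the gap at B3LYP-D3(BJ)/def2-SVP is usually found within 1.2 kcal/mol of the gap at B3LYP/def2-SVP; a barrier by itself moves by 8.9 kcal/mol in the median, at least twice as far as a gap (0.4 kcal/mol); the 1.2 kcal/mol comes from the spread of the gaps' moves and says nothing of the error of either level. Worked on this pair: a move of 0.3 kcal/mol, within the allowance of 1.2 kcal/mol; and the order stands: the lower barrier is the ethyl member's at B3LYP/def2-SVP and at B3LYP-D3(BJ)/def2-SVP.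

How often such an estimate holds was counted on some computed cases of the class; for further cases it may hold less often.

On the same geometries the more reliable ωB97M-V/def2-TZVP gives barriers of 22.7 kcal/mol for the nitro member and 18.4 kcal/mol for the ethyl member.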